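`CC[C@H:3]([CH:8]=[CH2:7])[N+:1](C)(C)[O-:6]>>CC/[CH:3]=[CH:8]/[CH2:7][O:6][N:1](C)C`

`CCOC(=O)[C@@H:3]([CH:8]=[CH2:7])[N+:1](C)(C)[O-:6]>>CCOC(=O)/[CH:3]=[CH:8]/[CH2:7][O:6][N:1](C)C`

Each of the two reactions drawn here, read from left to right, is a [2,3]-Meisenheimer rearrangement of an allylic amine oxide.

In both reactions the nitrogen N1 carries two methyl groups, a formal positive charge, the oxygen O6 with its formal negative charge, and the carbon C3. C3 is a stereocentre that bears one hydrogen, a vinyl group and the group that varies; in the vinyl group C8 is the inner carbon and C7 the methylene end. The same bonds change in both: the C7-O6 bond forms, joining the oxide oxygen to the methylene end, and the C3-N1 bond breaks. C8-C3 rises to a double bond, and C7-C8 drops to a single bond. The ethyl member has an ethyl group on C3, attached through its methylene carbon; the ethoxycarbonyl member has an ethoxycarbonyl group there, attached through its carbonyl carbon. This is the one change between the reactants, and it sits directly on C3, the atom that loses its bond to N1. Each product is a neutral open chain: N1, still bearing both methyl groups, is bonded to O6, O6 to C7, C7 to C8, and C8 to C3 by a double bond drawn trans. The group on C3 remains in place, and C3 is no longer a stereocentre.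

The energies in both media rest on the geometries optimised in the gas phase; all barriers here are electronic energies from one level, B3LYP-D3(BJ)/def2-SVP; a barrier means, for both members, the height above the reactant at its lowest located minimum; at 1.0 kcal/mol or less a gap counts as too close to call.

The barriers in the gas phase are 10.6 kcal/mol for the ethyl member and 3.2 kcal/mol for the ethoxycarbonyl member; between the two lies a gap of 7.4 kcal/mol, the ethoxycarbonyl member being the lower.

In a conductor-like polarizable continuum model of acetonitrile the barrier is 14.8 kcal/mol for the ethyl member and 6.8 kcal/mol for the ethoxycarbonyl member; between the two lies a gap of 8.0 kcal/mol, the ethoxycarbonyl member being the lower.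

With the change of medium the ethyl member's barrier moves by +4.2 kcal/mol and the ethoxycarbonyl member's by +3.6 kcal/mol; the gap between the two, counted as the ethoxycarbonyl member's barrier less the ethyl member's, changes from -7.4 kcal/mol to -8.0 kcal/mol, by 0.6 kcal/mol.

Among 196 counted pairs that 103 reactions of the class form, by size, the median move is 4.2 kcal/mol for a barrier and 0.8 kcal/mol for a gap, and eight gaps of ten move by 1.4 kcal/mol or less; taken over the 110 pairs whose gap is called in the gas phase: the same order in the conductor-like model of acetonitrile in 99, the other order in none, too close to call in 11; the class's count takes in this pair too.

For a further pair of this class, take the gap in the gas phase as the estimate of the gap in the conductor-like model of acetonitrile, usually to within 1.4 kcal/mol; a barrier by itself moves by 4.2 kcal/mol in the median, at least twice as far as a gap (0.8 kcal/mol); none of these numbers says how accurate the continuum model is.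

The gap of this pair moves by 0.6 kcal/mol, which lies within the 1.4 kcal/mol that covers eight cases of ten; and the order stands: the lower barrier is the ethoxycarbonyl member's in the gas phase and in the conductor-like model of acetonitrile.

How often such an estimate holds was counted on some computed cases of the class; for further cases it may hold less often.

The gas-phase barriers are better taken from ωB97M-V/def2-TZVP, which on the same geometries gives 21.1 kcal/mol for the ethyl member and 12.1 kcal/mol for the ethoxycarbonyl member.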